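`CC[C:5](/[CH:2]=[N:3]/c1ccc(C(=O)OC)cc1)=[N+:8]=[N-:4]`

A: The one bond drawn as new is N3-N4 in `CC[C:5](/[CH:2]=[N:3]/c1ccc(C(=O)OC)cc1)=[N+:8]=[N-:4]>>CC[c:5]1[cH:2][n:3](-c2ccc(C(=O)OC)cc2)[n:4][n:8]1`, and no bond has to break.

B: Place those two atoms for me.

A: N3 is the imine nitrogen. It is bonded to C2 and to the benzene ring that carries the ester group. N4 is the terminal nitrogen of the diazo group, and it is bonded to N8. As drawn, from left to right, this step is a ring closure of an alpha-diazoimine to a 1,2,3-triazole.

B: Give me the chain that links them in the reactant.

A: It runs from N3 through C2, C5 and N8 to N4. N3 is double-bonded to C2, C2 is single-bonded to C5, C5 is double-bonded to N8, and N8 is double-bonded to N4. C2 bears one hydrogen, and C5 bears the ethyl group.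

B: Now the product.

A: The new ring of `CC[c:5]1[cH:2][n:3](-c2ccc(C(=O)OC)cc2)[n:4][n:8]1` has five atoms. Going round it, C5 is joined to C2, C2 to N3, N3 to N4, N4 to N8, and N8 back to C5. The benzene ring stays on N3, and the ethyl group stays on C5.

B: Which other bonds do we keep in view?

A: Along the path the bonds change in one stage. The bonds in view are C2-C5, N3-C2, N8-N4 and N3-N4.

B: Then set out the terms for the energies and the bonds.

A: Here the level is B3LYP-D3(BJ)/def2-SVP in the gas phase, energies are told in electronic energy and a barrier is measured from the minimum at the reactant end of the path, save where something else is named. Also, bond orders are Wiberg bond orders in the IAO basis.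

B: How high is the barrier?

A: In the calculation the climb comes out as a 7.0 kcal/mol barrier at B3LYP-D3(BJ)/def2-SVP in the gas phase, in electronic energy, above the minimum at the reactant end of the path. Beside it stands a 9.2 kcal/mol barrier at ωB97M-V/def2-TZVP//B3LYP-D3(BJ)/def2-SVP in the gas phase, in electronic energy, above the minimum at the reactant end of the path.

B: Where does the transition state lie?

A: The transition state lies at 29% of the stretch of the path in which the bonds change.

B: How far apart do N3 and N4 stand at that point?

A: For N3 and N4, the point at 29% of the stretch of the path in which the bonds change has an electronic energy at B3LYP-D3(BJ)/def2-SVP in the gas phase of 7.0 kcal/mol above the minimum at the reactant end of the path, with 2.29 Å for N3-N4 (bond order 0.30).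

B: Is that transition state early or late?

A: Early or late is judged here by the bond order: the forming bond has come 20% of its way at the transition state (early under 40%, late over 60%), which makes it early; the place on the way, in per cent of the stretch, is a second measure.

B: Where along the stretch is N3-N4 half changed?

A: N3-N4 is half changed at 63% of the stretch of the path in which the bonds change.

B: What does N3-N4 look like near the close of the stretch?

A: Watching N3-N4 once more, the point at 98% of the stretch of the path in which the bonds change has an electronic energy at B3LYP-D3(BJ)/def2-SVP in the gas phase of 11.4 kcal/mol below the minimum at the reactant end of the path, with 1.44 Å for N3-N4 (bond order 1.13). The path goes on beyond the point at 98% of that stretch: the energy there is still 8.4 kcal/mol above the minimum at the product end of the path. The calculation gives a reaction energy of -19.8 kcal/mol at B3LYP-D3(BJ)/def2-SVP in the gas phase, in electronic energy, between the minima at the two ends of the path.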